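Question: follow the endo addition of `[CH2-:2]/[N+:6](C)=[CH:5]/C#N` to `[CH2:9]=[CH:8]C(F)(F)C(F)(F)F` along its computed path and say where the transition state lies, what the barrier is, and in what order the new bonds are made.

Two bonds have to be made, C5-C9 and C2-C8, and none is broken outright. The labelled reaction is `C/[N+:6]([CH2-:2])=[CH:5]\C#N.FC(F)(F)C(F)(F)[CH:8]=[CH2:9]>>C[N:6]1[CH2:2][C@@H:8](C(F)(F)C(F)(F)F)[CH2:9][C@H:5]1C#N`. In the first reactant, `C/[N+:6]([CH2-:2])=[CH:5]\C#N`, the nitrogen N6 carries a formal positive charge, a methyl group and two carbon neighbours. One of these is C2, a methylene end drawn with the negative charge. The other is C5, which bears the cyano group. In the second reactant, `FC(F)(F)C(F)(F)[CH:8]=[CH2:9]`, C9 is the unsubstituted methylene end of the alkene, and C8 bears the pentafluoroethyl group. C5 is joined to C9 and C2 to C8, so a ring closes through N6. The product `C[N:6]1[CH2:2][C@@H:8](C(F)(F)C(F)(F)F)[CH2:9][C@H:5]1C#N` is a saturated ring of five atoms: one nitrogen and four carbons. In the product the cyano group still sits on C5 and the fluorinated chain on C8. The alkene bond C9-C8 drops to a single bond. The bond from N6 to C5 is drawn double at the start and single at the end.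

Three things are open. How high is the barrier? Where on the path does the transition state lie? Do the two new bonds change one after the other or side by side?

Two conventions come before any number. On the energies: unless something else is named, an energy here is an electronic energy at B3LYP-D3(BJ)/def2-SVP in the gas phase, and a barrier is counted from the complex of the two partners. On the bonds: the bond orders are of Wiberg's kind, in the IAO basis.

The walk starts at the reactant end, and the things to look at there are the two gaps between the partners, from C5 to C9 and from C2 to C8. 3% into the stretch of the path in which the bonds change, the electronic energy at B3LYP-D3(BJ)/def2-SVP in the gas phase stands at 0.7 kcal/mol above the complex of the two partners; C5-C9 is 2.67 Å long (bond order 0.12), C2-C8 is 2.73 Å long (0.10).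

Next comes the top of the profile. On its place, the transition state comes at 31% of the stretch of the path in which the bonds change. By the progress of the bonds, judged by how far the bond changes have come, the transition state is early. For its height the calculation gives a barrier in electronic energy above the complex of the two partners at B3LYP-D3(BJ)/def2-SVP in the gas phase that comes to 1.8 kcal/mol. A single-point energy on the same geometry yields a barrier in electronic energy above the complex of the two partners at ωB97M-V/def2-TZVP//B3LYP-D3(BJ)/def2-SVP in the gas phase that comes to 3.0 kcal/mol.

Which of the two new bonds has come further at that place? In the computed structure, at the transition state, C5-C9 and C2-C8 are about equally far along.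

Is that true of the saddle point alone, or of the whole way? Over the full course, along the path C5-C9 and C2-C8 change together. As for the profile, the path has a single stage.

What remains is the product end, where the ring is closed; the same two distances and their bond orders are the things to read, along with the energy. 100% into the stretch of the path in which the bonds change, the electronic energy at B3LYP-D3(BJ)/def2-SVP in the gas phase stands at 36.6 kcal/mol below the complex of the two partners; C5-C9 is 1.67 Å long (bond order 0.91), C2-C8 is 1.67 Å long (0.91).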